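Bonds to make and break in `C/[N:2]=[N+:7](\C)[N-:5]C(=O)C(F)(F)F.COC(=O)[CH:1]=[CH2:8]>>COC(=O)[C@@H:1]1[N:2](C)[N:7](C)[N:5](C(=O)C(F)(F)F)[CH2:8]1`: N2-C1 and N5-C8 are new, N2-N7 drops to a single bond, C1-C8 drops to a single bond, and nothing is lost outright. As drawn, from left to right, this step is a 1,3-dipolar cycloaddition of an azimine to an alkene.

Left side first, two molecules. The azimine is an open chain of three nitrogens, with N2 at one end, N7 in the middle and N5 at the other end. As drawn, the double bond of the chain lies between N2 and N7, N7 has a formal plus charge and N5 has a formal minus charge. A methyl group sits on N2, and N7, the middle atom of the dipole, carries a methyl group too. N5 carries a trifluoroacetyl group, attached through its carbonyl carbon. The other molecule is an alkene with a methyl ester group on C1, and C8 is its methylene end.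

Right side, one molecule. The new N2-C1 bond joins the methyl-bearing end of the chain to the ester-bearing alkene carbon, and the new N5-C8 bond joins the acylated end to the methylene end. The product is a five-membered ring of three nitrogens and two carbons, drawn with all formal charges gone. C1 now has four different groups on it, the ester group and a hydrogen among them, and the product is drawn with one definite configuration at that carbon.

Energies, geometries and harmonic frequencies alike come from B3LYP-D3(BJ)/def2-SVP, gas phase; in this class two molecules become one; each reaction energy is the difference between the separate, relaxed molecules of the two sides: what the product side has, less what the reactant side has. This step's reaction energy: -43.7 kcal/mol in electronic energy, -39.3 kcal/mol with zero-point energy; the correction is +4.4 kcal/mol. The correction is a change in zero-point energy, the energy that every vibration keeps even at absolute zero: two molecules end as one, so free motion has turned into further vibrations, and the product side holds more zero-point energy. Leaving the class aside and counting all 22,029 computed steps in which two molecules become one, none larger than 28 non-hydrogen atoms, +4.5 kcal/mol is the median correction, and from +3.4 kcal/mol to +5.6 kcal/mol lie four in five; without a class to go by, the estimate is the electronic reaction energy plus 4.5 kcal/mol, give or take 1.1 kcal/mol. That count is mostly of cycloadditions, though, and a whole class of any kind can lie outside its margin. +4.6 kcal/mol is the median correction of 232 counted steps of this one class; four in five of them lie from +4.2 kcal/mol to +5.1 kcal/mol; this step's own correction lies inside that range. The class's rule gives a further step's reaction energy with zero-point energy as its electronic reaction energy plus 4.6 kcal/mol, give or take 0.5 kcal/mol, as far as that range reaches from the median; the two margins come from how far the corrections scatter; the error of the level itself is in neither. For this step the coarser estimate is -39.2 kcal/mol, the computed value -39.3 kcal/mol: 0.1 kcal/mol away, inside the coarser rule's margin of 1.1 kcal/mol. With the class known, -43.7 kcal/mol plus 4.6 kcal/mol comes to -39.1 kcal/mol, which leaves 0.2 kcal/mol to the computed -39.3 kcal/mol, inside the class's margin of 0.5 kcal/mol; here the coarser rule comes nearer.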